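`C[C:8](=[O:7])[O:3][CH2:2][C@@H:4](C)c1ccc(C(F)(F)F)cc1`

The bonds change in a ring of six reacting atoms at the saddle point: C4, C2, O3, C8, O7 and H4. The reaction as drawn is `C[C:8](=[O:7])[O:3][CH2:2][C@@H:4](C)c1ccc(C(F)(F)F)cc1>>C[C:8]([OH:7])=[O:3].C[C:4](c1ccc(C(F)(F)F)cc1)=[CH2:2]`.

As drawn, from left to right, this step is an ester pyrolysis (syn elimination of an acid from a carboxylic or carbonic ester).

Reading the two sides, H4-C4 breaks, C2-O3 breaks and H4-O7 forms. C4-C2 rises to a double bond, O3-C8 rises to a double bond, and C8-O7 drops to a single bond. The saddle point and the minima on both sides were optimised at B3LYP-D3(BJ)/def2-SVP in the gas phase. Every other level below is a single point on those structures.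

How high is the barrier at the geometry's own level? Unless something else is named, an energy here is an electronic energy at B3LYP-D3(BJ)/def2-SVP in the gas phase and a barrier is counted from the reactant at its lowest located minimum. The ester `CC(=O)OC[C@@H](C)c1ccc(C(F)(F)F)cc1` faces a barrier of 45.9 kcal/mol at B3LYP-D3(BJ)/def2-SVP in the gas phase, in electronic energy, above the reactant at its lowest located minimum. What reaction energy stands beside that barrier? The step to `CC(=O)O` and `C=C(C)c1ccc(C(F)(F)F)cc1` carries a 16.9 kcal/mol reaction energy at B3LYP-D3(BJ)/def2-SVP in the gas phase, in electronic energy, between the separate, relaxed molecules of the two sides.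

Two further basis sets come next. What does B3LYP-D3(BJ)/6-31G(d) give for this saddle point? On those geometries it returns a barrier of 48.9 kcal/mol at B3LYP-D3(BJ)/6-31G(d)//B3LYP-D3(BJ)/def2-SVP in the gas phase, in electronic energy, above the reactant at its lowest located minimum. For the products it returns a 19.7 kcal/mol reaction energy at B3LYP-D3(BJ)/6-31G(d)//B3LYP-D3(BJ)/def2-SVP in the gas phase, in electronic energy, between the separate, relaxed molecules of the two sides. In electronic energy in the gas phase, the change from B3LYP-D3(BJ)/def2-SVP to B3LYP-D3(BJ)/6-31G(d)//B3LYP-D3(BJ)/def2-SVP raises the barrier, counted from the reactant at its lowest located minimum, by 3.0 kcal/mol.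

And what does B3LYP-D3(BJ)/def2-TZVP give? The ester now faces a barrier of 45.8 kcal/mol at B3LYP-D3(BJ)/def2-TZVP//B3LYP-D3(BJ)/def2-SVP in the gas phase, in electronic energy, above the reactant at its lowest located minimum. Its products come with an 11.7 kcal/mol reaction energy at B3LYP-D3(BJ)/def2-TZVP//B3LYP-D3(BJ)/def2-SVP in the gas phase, in electronic energy, between the separate, relaxed molecules of the two sides. In electronic energy in the gas phase, the change from B3LYP-D3(BJ)/def2-SVP to B3LYP-D3(BJ)/def2-TZVP//B3LYP-D3(BJ)/def2-SVP moves the barrier, counted from the reactant at its lowest located minimum, by 0.1 kcal/mol: the two values count as about the same.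

Now the levels with other functionals. What number belongs to M06-2X/6-31G(d)? On the same geometries it returns a barrier of 55.2 kcal/mol at M06-2X/6-31G(d)//B3LYP-D3(BJ)/def2-SVP in the gas phase, in electronic energy, above the reactant at its lowest located minimum. Beside it stands a 21.9 kcal/mol reaction energy at M06-2X/6-31G(d)//B3LYP-D3(BJ)/def2-SVP in the gas phase, in electronic energy, between the separate, relaxed molecules of the two sides. In electronic energy in the gas phase, the change from B3LYP-D3(BJ)/def2-SVP to M06-2X/6-31G(d)//B3LYP-D3(BJ)/def2-SVP raises the barrier, counted from the reactant at its lowest located minimum, by 9.3 kcal/mol.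

Two levels remain. What does ωB97X-D/6-311+G(d,p) give? The ester faces a barrier of 50.7 kcal/mol at ωB97X-D/6-311+G(d,p)//B3LYP-D3(BJ)/def2-SVP in the gas phase, in electronic energy, above the reactant at its lowest located minimum. The products come with a 15.4 kcal/mol reaction energy at ωB97X-D/6-311+G(d,p)//B3LYP-D3(BJ)/def2-SVP in the gas phase, in electronic energy, between the separate, relaxed molecules of the two sides. In electronic energy in the gas phase, the change from B3LYP-D3(BJ)/def2-SVP to ωB97X-D/6-311+G(d,p)//B3LYP-D3(BJ)/def2-SVP raises the barrier, counted from the reactant at its lowest located minimum, by 4.8 kcal/mol.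

What, lastly, does ωB97M-V/def2-TZVP give? On those geometries it returns a barrier of 50.7 kcal/mol at ωB97M-V/def2-TZVP//B3LYP-D3(BJ)/def2-SVP in the gas phase, in electronic energy, above the reactant at its lowest located minimum. Beside it stands a 15.2 kcal/mol reaction energy at ωB97M-V/def2-TZVP//B3LYP-D3(BJ)/def2-SVP in the gas phase, in electronic energy, between the separate, relaxed molecules of the two sides. In electronic energy in the gas phase, the change from B3LYP-D3(BJ)/def2-SVP to ωB97M-V/def2-TZVP//B3LYP-D3(BJ)/def2-SVP raises the barrier, counted from the reactant at its lowest located minimum, by 4.8 kcal/mol.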